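A: The reaction is `CC(=O)[C@@]1(C)C[C@H:8]2[CH:6]=[N:3][C@@H:4]1[N:7]=[N:5]2>>CC(=O)[C@@]1(C)C[CH:8]=[CH:6][N:3]=[CH:4]1.[N:5]#[N:7]`. C8-N5 and N7-C4 break, and nothing forms between atoms that were apart in the reactant.

B: Two bonds broken and none made, then. What becomes of the other bonds at those atoms?

A: Four of them change order. C8-C6 is drawn single and rises to a double bond. C4-N3 is drawn single too and rises to a double bond. N3-C6 drops to a single bond, and N5-N7 rises to a triple bond.

B: Walk me through the skeleton of `CC(=O)[C@@]1(C)C[C@H]2C=N[C@@H]1N=N2`. Which atoms hold it together?

A: C4 and C8 are the bridgeheads, and three bridges of two atoms each link them. One bridge runs through N7 and N5, one through N3 and C6, and the third through a quaternary carbon and a methylene group. The quaternary carbon is bonded to C4, the methylene to C8.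

B: Where does the acetyl group stand?

A: On that quaternary carbon, beside a methyl group. Neither group carries a label, and both pass into the product on the same carbon.

B: Then what leaves, and what stays behind?

A: N5 and N7 leave as `N#N`. The two other bridges stay, and with the bridgeheads they make up `CC(=O)[C@]1(C)[CH:4]=[N:3][CH:6]=[CH:8]C1`, a ring of six atoms: the quaternary carbon, the methylene, C8, C6, N3 and C4.

B: So the ring holds two double bonds, at C8-C6 and at C4-N3, with N3-C6 as the single bond between them.

A: Yes. One bicyclic molecule has become two molecules.

A: No structure was relaxed in a solvent: each number there rests on single points at the gas-phase geometries and is set against the gas phase; energies are electronic, at B3LYP-D3(BJ)/def2-SVP, the barrier counted from the minimum at the reactant end of the path; 0.5 kcal/mol or less counts as about the same.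

B: And the saddle point of this step, between the bicyclic reactant and the two products?

A: The calculation gives a barrier of 7.9 kcal/mol in the gas phase.

A: The conductor-like model raises the barrier by 1.7 kcal/mol in acetonitrile and raises it by 1.0 kcal/mol in toluene.

A: SMD raises the barrier by 2.3 kcal/mol in acetonitrile and raises it by 1.2 kcal/mol in toluene.

B: The two continuum models part most for acetonitrile: SMD gives a barrier 0.6 kcal/mol higher than the conductor-like model.

A: By charge is meant the IAO charge.

A: The labelled atoms are, as drawn, the bridgeheads C4 and C8, N3 and C6 of one bridge and N5 and N7 of another; at them C8-N5 and N7-C4 break, C8-C6 and C4-N3 rise to double bonds, N5-N7 rises to a triple bond and N3-C6 drops to a single bond.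

A: The labelled atoms bear about as much charge, whatever its sign, at the transition state as at the reactant end of the path. Take 100 steps computed alike whose labelled atoms bear about as much charge, signs aside, at the transition state: acetonitrile in the conductor-like model lowers the barrier in 51 of them, leaves it about the same in 33 and raises it in 16; this step is among the 16 with the higher barrier; in SMD acetonitrile raises this step's barrier.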